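`C[C:4]1=[C:9](c2cc(F)cc(F)c2)[CH2:5]C[CH2:1]1`

In the ring of the reactant, C4 carries a methyl group and C9 a difluorophenyl ring, and these two carbons share the double bond C9-C4; their ring neighbours C1 and C5 carry H1 and H5: `C[C:4]1=[C:9](c2cc(F)cc(F)c2)[CH2:5]C[CH2:1]1>>C[C:4]1=[CH:1]C[CH:5]=[C:9]1c1cc(F)cc(F)c1.[H][H]`. As drawn, from left to right, this step is a loss of dihydrogen from a five-membered ring (a 1,4-elimination across the ring). Read from the drawing, H5-C5 and C1-H1 break, H5-H1 forms, C9-C4 drops to a single bond, and C4-C1 and C5-C9 rise to double bonds.

The forecaster reasoned that C1-H1 and H5-C5 would have to be largely broken before H5-H1 was well formed. The forecaster thought that bringing the two hydrogens together on this small ring would also cost energy. It reasoned that the product would repay this only as a conjugated diene. The forecaster expected the methyl group and the aryl ring to help slightly. The forecaster concluded that the step would be costly in both barrier and reaction energy, and that electronic energy would make it look more uphill.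

Unless something else is named, barriers are counted from the reactant at its lowest located minimum and given in electronic energy, in the gas phase, at ωB97M-V/def2-TZVP//B3LYP-D3(BJ)/def2-SVP. The calculation finds a barrier of 64.8 kcal/mol at ωB97M-V/def2-TZVP//B3LYP-D3(BJ)/def2-SVP in the gas phase, in electronic energy, above the reactant at its lowest located minimum. The blind forecast of 68.0 kcal/mol for the barrier in electronic energy above the reactant at its lowest located minimum at ωB97M-V/def2-TZVP//B3LYP-D3(BJ)/def2-SVP in the gas phase turned out 3.2 kcal/mol too high.

The same saddle point can be quoted in other kinds of energy. Next comes a barrier of 59.6 kcal/mol at ωB97M-V/def2-TZVP//B3LYP-D3(BJ)/def2-SVP in the gas phase, in electronic energy with zero-point energy, above the reactant at its lowest located minimum. Passing to enthalpy gives a barrier of 59.3 kcal/mol at ωB97M-V/def2-TZVP//B3LYP-D3(BJ)/def2-SVP in the gas phase, in enthalpy, above the reactant at its lowest located minimum. The free energy of activation is the free-energy difference between the saddle point and the reactant, the quantity that sets the rate of a step. The harmonic treatment yields a barrier of 60.1 kcal/mol at ωB97M-V/def2-TZVP//B3LYP-D3(BJ)/def2-SVP in the gas phase, in free energy (harmonic, 1 atm), above the reactant at its lowest located minimum. Changing the standard state gives a barrier of 60.1 kcal/mol at ωB97M-V/def2-TZVP//B3LYP-D3(BJ)/def2-SVP in the gas phase, in free energy (harmonic, 1 M), above the reactant at its lowest located minimum. Treating the low modes after Grimme brings a barrier of 60.0 kcal/mol at ωB97M-V/def2-TZVP//B3LYP-D3(BJ)/def2-SVP in the gas phase, in free energy (low modes after Grimme, 1 atm), above the reactant at its lowest located minimum. The other standard state then gives a barrier of 60.0 kcal/mol at ωB97M-V/def2-TZVP//B3LYP-D3(BJ)/def2-SVP in the gas phase, in free energy (low modes after Grimme, 1 M), above the reactant at its lowest located minimum.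

The method can be varied as well. Level after level on the same structures (the saddle point and the minima on both sides, from B3LYP-D3(BJ)/def2-SVP), the barrier in electronic energy above the reactant at its lowest located minimum in the gas phase reads 61.1 kcal/mol at B3LYP-D3(BJ)/def2-SVP, 66.0 kcal/mol at B3LYP/6-31G(d), 63.8 kcal/mol at B3LYP-D3(BJ)/6-31G(d), 65.9 kcal/mol at M06-2X/def2-TZVP and 64.8 kcal/mol at ωB97M-V/def2-TZVP. Set against B3LYP-D3(BJ)/def2-SVP, B3LYP/6-31G(d)//B3LYP-D3(BJ)/def2-SVP raises the barrier, counted from the reactant at its lowest located minimum, by 4.9 kcal/mol; both barriers are in electronic energy in the gas phase. Likewise, set against B3LYP-D3(BJ)/def2-SVP, B3LYP-D3(BJ)/6-31G(d)//B3LYP-D3(BJ)/def2-SVP raises the barrier, counted from the reactant at its lowest located minimum, by 2.7 kcal/mol; both barriers are in electronic energy in the gas phase. In the same way, set against B3LYP-D3(BJ)/def2-SVP, M06-2X/def2-TZVP//B3LYP-D3(BJ)/def2-SVP raises the barrier, counted from the reactant at its lowest located minimum, by 4.8 kcal/mol; both barriers are in electronic energy in the gas phase.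

Continuum media come last. The barrier, counted from the reactant at its lowest located minimum, moves by 0.5 kcal/mol on the way from the gas phase into a conductor-like polarizable continuum model of acetonitrile, at B3LYP-D3(BJ)/def2-SVP, in electronic energy: the two values count as about the same, and the barrier, counted from the reactant at its lowest located minimum, moves by 0.2 kcal/mol on the way from the gas phase into the SMD (solvation model based on density) continuum model of acetonitrile, at B3LYP-D3(BJ)/def2-SVP, in electronic energy: the two values count as about the same. For the other medium, the barrier, counted from the reactant at its lowest located minimum, moves by 0.3 kcal/mol on the way from the gas phase into a conductor-like polarizable continuum model of toluene, at B3LYP-D3(BJ)/def2-SVP, in electronic energy: the two values count as about the same, and the barrier, counted from the reactant at its lowest located minimum, moves by 0.2 kcal/mol on the way from the gas phase into the SMD (solvation model based on density) continuum model of toluene, at B3LYP-D3(BJ)/def2-SVP, in electronic energy: the two values count as about the same.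

What remains is where the step leads. The path shows a 32.1 kcal/mol reaction energy at ωB97M-V/def2-TZVP//B3LYP-D3(BJ)/def2-SVP in the gas phase, in electronic energy, between the minima at the two ends of the path. The geometry's own method gives a 32.3 kcal/mol reaction energy at B3LYP-D3(BJ)/def2-SVP in the gas phase, in electronic energy, between the minima at the two ends of the path. The step costs a 33.5 kcal/mol reaction energy at ωB97M-V/def2-TZVP//B3LYP-D3(BJ)/def2-SVP in the gas phase, in electronic energy, between the separate, relaxed molecules of the two sides. The blind forecast of 31.0 kcal/mol for the reaction energy in electronic energy between the separate, relaxed molecules of the two sides at ωB97M-V/def2-TZVP//B3LYP-D3(BJ)/def2-SVP in the gas phase turned out 2.5 kcal/mol too low.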